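In `O=[C:4]=[CH2:9]` the carbon C4 carries a doubly bonded oxygen on one side and the methylene end C9 on the other, so two double bonds meet at C4. In `C1C[CH:2]=[CH:1]O1` the ring double bond joins C1 and C2; C1 is bonded directly to the ring oxygen, while C2 is bonded to a ring methylene group. The product `O=[C:4]1[CH2:9][C@H:1]2OCC[C@@H:2]12` holds a four-membered ring, made of C4, C9, C1 and C2, fused along C2-C1 to the five-membered ring that contains the oxygen. Reading the two sides against each other gives the changes. C9-C1 forms. C4-C2 forms. C9-C4 drops to a single bond, and C2-C1 drops to a single bond as well, while the carbonyl group on C4 remains. The methylene end thus joins the carbon next to the ring oxygen, and the carbonyl carbon joins the carbon one position away from it.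

How high is the barrier to this ring closure, and what does the number become when other levels are applied to the same structures? The saddle point and the minima on both sides were optimised at B3LYP-D3(BJ)/def2-SVP, and every other level enters as a single point on these structures. As for the convention, what follows is electronic energy at B3LYP-D3(BJ)/def2-SVP in the gas phase wherever nothing else is named, with each barrier counted from the separated molecules. For the climb to the saddle point the calculation finds a 9.9 kcal/mol barrier in electronic energy above the separated molecules at B3LYP-D3(BJ)/def2-SVP in the gas phase. The product side lies at a -26.0 kcal/mol reaction energy in electronic energy between the separate, relaxed molecules of the two sides at B3LYP-D3(BJ)/def2-SVP in the gas phase. Next in line, with the basis set kept, comes a 7.1 kcal/mol barrier in electronic energy above the separated molecules at PBE0-D3(BJ)/def2-SVP//B3LYP-D3(BJ)/def2-SVP in the gas phase. Set against the geometry's own level, going from B3LYP-D3(BJ)/def2-SVP to PBE0-D3(BJ)/def2-SVP//B3LYP-D3(BJ)/def2-SVP, in electronic energy in the gas phase, lowers the barrier, counted from the separated molecules, by 2.8 kcal/mol. The ring closure is here assigned a -34.2 kcal/mol reaction energy in electronic energy between the separate, relaxed molecules of the two sides at PBE0-D3(BJ)/def2-SVP//B3LYP-D3(BJ)/def2-SVP in the gas phase. The remaining level yields a 16.5 kcal/mol barrier in electronic energy above the separated molecules at M06-2X/def2-TZVP//B3LYP-D3(BJ)/def2-SVP in the gas phase. For the product side it has a -23.6 kcal/mol reaction energy in electronic energy between the separate, relaxed molecules of the two sides at M06-2X/def2-TZVP//B3LYP-D3(BJ)/def2-SVP in the gas phase. As for the shift, going from B3LYP-D3(BJ)/def2-SVP to M06-2X/def2-TZVP//B3LYP-D3(BJ)/def2-SVP, in electronic energy in the gas phase, raises the barrier, counted from the separated molecules, by 6.5 kcal/mol.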